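`Br[C:5]([CH:9]=[CH2:2])=[CH2:4].FC(F)[CH:6]=[O:3]`

One group changes. The bromo member carries a bromine on C5 of the diene, and the methylsulfonyl member carries a methylsulfonyl group on that atom. The aldehyde partner stays `O=CC(F)F`.

I write out the bromo reaction: `Br[C:5]([CH:9]=[CH2:2])=[CH2:4].FC(F)[CH:6]=[O:3]>>FC(F)[C@@H:6]1[CH2:2][CH:9]=[C:5](Br)[CH2:4][O:3]1`. Its methylsulfonyl counterpart starts from `CS(=O)(=O)[C:5]([CH:9]=[CH2:2])=[CH2:4]`.

Now I read the drawing. Two bonds form: C2-C6 and C4-O3. A ring of six atoms closes. C9-C5 rises to a double bond, while C5-C4, C2-C9 and C6-O3 each drop to a single bond. C5 takes neither new bond. It sits right next to C4, the carbon that bonds to O3. C2 sits at the other end of the diene, with C9 between it and C5.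

That gives me my questions. How high is the barrier with each group? Do the forming bonds differ in length? Does C4 carry a different charge?

The barrier comes now. Energies are given in electronic energy at ωB97M-V/def2-TZVP//B3LYP-D3(BJ)/def2-SVP in the gas phase and a barrier is counted from the separated molecules, unless something else is named. Each member's transition state is the exo one; the endo paths are not compared here. Going by the calculation, from the bromo member to the methylsulfonyl member the barrier in electronic energy above the separated molecules at ωB97M-V/def2-TZVP//B3LYP-D3(BJ)/def2-SVP in the gas phase goes down by 4.3 kcal/mol, from 21.3 kcal/mol to 17.0 kcal/mol.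

Next I look at each member's transition state. I start at C4-O3, the bond on the carbon beside the group. Then I go to C2-C6, at the other end of the diene. The charges are IAO charges and the bond orders are of Wiberg's kind, in the IAO basis, at B3LYP-D3(BJ)/def2-SVP. Setting the two saddle points side by side, the two members are about the same in the C2-C6 distance, the C4-O3 distance, the charge on C2, the charge on C6 and the charge on O3, all at the transition state.

C4 itself is still open. On this atom, the charge on C4 at the transition state of the methylsulfonyl member, -0.11 e, is more positive than that at the transition state of the bromo member, -0.14 e.

Where on the path do the two saddle points sit? The transition state is early in both members.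

And where does the step end? The reaction energy in electronic energy between the separate, relaxed molecules of the two sides at ωB97M-V/def2-TZVP//B3LYP-D3(BJ)/def2-SVP in the gas phase for the bromo member, -34.6 kcal/mol, and that for the methylsulfonyl member, -35.3 kcal/mol, are about the same.

I take one last look at the barrier. The barrier in electronic energy above the separated molecules at B3LYP-D3(BJ)/def2-SVP in the gas phase for the bromo member, 14.4 kcal/mol, is higher than that for the methylsulfonyl member, 10.4 kcal/mol.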